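`C[C@@:5]12CC[C@@H:1]([N:6]=[N:9]1)[N:3]=[N:2]2>>C[C:5]1=[N:9][N:6]=[CH:1]CC1.[N:3]#[N:2]`

`C[C@@:5]12C[C@@H](C(=O)C(F)(F)F)[C@@H:1]([N:6]=[N:9]1)[N:3]=[N:2]2>>C[C:5]1=[N:9][N:6]=[CH:1][C@H](C(=O)C(F)(F)F)C1.[N:3]#[N:2]`

The pair shown is made of two reactions of a single class: each time, from left to right as drawn, a retro-Diels-Alder loss of dinitrogen from the bridged adduct of an azine and an alkene or allene.

One swap separates the two structures: where the hydrogen member has a hydrogen on the ring carbon bonded to C1, the trifluoroacetyl member has a trifluoroacetyl group. The left-hand side of each reaction is a single bicyclic molecule with bridgeheads C5 and C1. C5 carries a methyl group and C1 carries a hydrogen. Three bridges link them: a two-carbon bridge and two two-nitrogen bridges, one made of N6 and N9, the other of N2 and N3, each with a nitrogen-nitrogen double bond. The right-hand side of each reaction is two molecules: dinitrogen, made of N2 and N3, and a six-membered ring of C5, N9, N6, C1 and the two bridge carbons.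

For both members, C5-N2 and N3-C1 break, and no new pair of atoms is joined. C5-N9 rises to a double bond, and so does C1-N6. N6-N9 drops to a single bond. N2-N3 rises to a triple bond.

The trifluoroacetyl group stands on neither C1 nor C5. On the left-hand side it is on the bridge carbon next to C1, and the methylene of that bridge links this carbon to C5. On the right-hand side the same carbon is a ring atom next to C1, now doubly bonded to N6, and the methylene lies between it and C5.

Only the kind of energy changes; level and medium stay B3LYP-D3(BJ)/def2-SVP and the gas phase; a difference of 1.0 kcal/mol or less is too close to call; above that, the lower reaction energy is the more negative or less positive one; a reaction energy is, for both members, the difference between the separate, relaxed molecules of the two sides, left-hand side subtracted from right-hand side; reactants and products keep the structures optimised at B3LYP-D3(BJ)/def2-SVP, where their harmonic frequencies are computed as well; each free energy is that of ideal gases at 1 atm and 298.15 K; both reactions split one molecule into two; the entropy gained with the new free motion enters only the free energy, with a minus sign.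

For the reaction energy in electronic energy the calculation returns -32.3 kcal/mol for the hydrogen member and -34.0 kcal/mol for the trifluoroacetyl member; the two differ by 1.7 kcal/mol, with the trifluoroacetyl member the lower.

The hydrogen member has a reaction energy of -47.5 kcal/mol in free energy, the trifluoroacetyl member one of -49.1 kcal/mol: a difference of 1.6 kcal/mol, and the trifluoroacetyl member lies lower.

On paper, the trifluoroacetyl member's reaction forwards and the hydrogen member's backwards add up to an exchange, whose energy is the trifluoroacetyl member's reaction energy less the hydrogen member's.

The shifts from electronic energy to free energy are -15.2 kcal/mol (the hydrogen member) and -15.1 kcal/mol (the trifluoroacetyl member); the difference between the two changes by 0.1 kcal/mol, from -1.7 kcal/mol to -1.6 kcal/mol.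

For this class the count runs over 416 pairs, which draw on 385 reactions: the median shift of a reaction energy is 15.3 kcal/mol in size, the median change of a difference 0.2 kcal/mol; eight in ten differences change by 0.4 kcal/mol or less; for the 191 pairs that can be ranked in electronic energy, the ranking in free energy is the same in 174, reversed in none and too close to call in 17; this pair was itself counted for the class.

For a pair of the class that was not counted, no correction is applied: the difference in electronic energy is taken over in free energy, and eight times out of ten that misses by 0.4 kcal/mol or less; in 174 of the 191 ranked pairs the lower member stays the same; for a single reaction energy the median shift is 15.3 kcal/mol: at least twice a difference's 0.2 kcal/mol; what is measured is the change of the kind of energy, not the error of the harmonic treatment.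

The rule, applied to this pair, misses by 0.1 kcal/mol, within the 0.4 kcal/mol allowed; the ranking is the same both times: the trifluoroacetyl member lies lower in electronic energy and in free energy.

How often such an estimate holds was counted on some computed cases of the class; for further cases it may hold less often.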